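Bonds to make and break, read by label off `[CH2:9]=[N+:2]=[N-:7].COC(=O)[C:3](CO)=[CH2:4]>>COC(=O)[C@:3]1(CO)[N:7]=[N:2][CH2:9][CH2:4]1`. The step drawn here, read from left to right, is a 1,3-dipolar cycloaddition of a diazo compound to an alkene. On the left stand two molecules. One is diazomethane, a chain of C9, N2 and N7, with two hydrogens on C9, a formal plus on N2 and a formal minus on N7. The other is the alkene: C3 and C4 are joined by a double bond, C4 is a methylene end, and C3 bears the methyl ester group and the hydroxymethyl group. On the right stands one molecule, a ring of five atoms, running C3, N7, N2, C9, C4 and back to C3, with a double bond between N7 and N2 and no formal charge on either nitrogen. Two bonds are new: C9-C4 forms between the two methylene carbons, and N7-C3 forms between the end nitrogen and the carbon with the two groups. On the product side no pair of atoms has come apart. C9-N2 drops to a single bond, and C4-C3 drops to a single bond. C3 has four different neighbours in the ring product, N7, C4, the ester carbon and the hydroxymethyl carbon, and is drawn with one configuration. Both levels are run on one set of geometries, from B3LYP-D3(BJ)/def2-SVP; all energies are electronic energies in the gas phase; reaction energies are differences between the separate, relaxed molecules of the two sides. At B3LYP-D3(BJ)/def2-SVP this step's reaction energy is -33.8 kcal/mol; at ωB97M-V/def2-TZVP it is -38.7 kcal/mol: the reaction energy shifts by -4.9 kcal/mol. Among the 719 steps counted for this class, the median shift is -5.9 kcal/mol and eight of ten fall between -7.4 kcal/mol and -4.4 kcal/mol; among those counted, this step lies inside that span. As to a further step of the class, the estimate of the reaction energy at ωB97M-V/def2-TZVP is the value at B3LYP-D3(BJ)/def2-SVP less 5.9 kcal/mol, give or take 1.5 kcal/mol, that span's farthest reach from its median; that margin is on the change of level alone. This step by the rule: -33.8 kcal/mol less 5.9 kcal/mol comes to -39.7 kcal/mol, against -38.7 kcal/mol at ωB97M-V/def2-TZVP; 1.0 kcal/mol apart, inside the margin.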